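Let us start from what is drawn on the board. The diene `F/[CH:8]=[CH:1]/[CH:7]=[CH2:5]` carries a fluorine on C8, one end of its four-carbon chain, while the other end, C5, is a plain methylene. The partner `O=C1OC(=O)[CH:6]=[CH:4]1` is a five-membered ring: C4 and C6 share the double bond, and each of them sits next to a carbonyl group, the two carbonyls being bridged by the ring oxygen. To reach `O=C1OC(=O)[C@H:6]2[C@@H:8](F)[CH:1]=[CH:7][CH2:5][C@@H:4]12`, two bonds form: C5-C4 closes at the unsubstituted end and C8-C6 closes at the fluorine-bearing end. Inside the diene, C5-C7 drops to a single bond, C1-C8 drops to a single bond, and C7-C1 rises to a double bond. In the anhydride, C4-C6 drops to a single bond. The reacting atoms form a ring of six at the transition state, and the approach is endo.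

Now, somebody asks us for the barrier. Which barrier? How high is it in bare electronic energy, and what becomes of it once vibrations, temperature and a standard state come in? What do other levels give for the same geometries? We need a convention before any energy goes on the board: what follows is electronic energy at ωB97M-V/def2-TZVP on geometries from B3LYP-D3(BJ)/def2-SVP in the gas phase wherever nothing else is named, with each barrier counted from the separated molecules.

With that settled, the saddle point has a barrier of 13.6 kcal/mol in electronic energy above the separated molecules at ωB97M-V/def2-TZVP//B3LYP-D3(BJ)/def2-SVP in the gas phase. We then walk through the kinds of energy. Next to it we write a barrier of 15.4 kcal/mol in electronic energy with zero-point energy above the separated molecules at ωB97M-V/def2-TZVP//B3LYP-D3(BJ)/def2-SVP in the gas phase. The enthalpy of activation is the difference in enthalpy between the transition state and the reactants, that is, electronic energy plus zero-point and thermal terms at the chosen temperature. For this step the calculation finds a barrier of 14.5 kcal/mol in enthalpy above the separated molecules at ωB97M-V/def2-TZVP//B3LYP-D3(BJ)/def2-SVP in the gas phase. On the free-energy line we write a barrier of 28.3 kcal/mol in free energy (harmonic, 1 atm) above the separated molecules at ωB97M-V/def2-TZVP//B3LYP-D3(BJ)/def2-SVP in the gas phase. How are the low modes handled? With the other treatment we get a barrier of 28.8 kcal/mol in free energy (low modes after Grimme, 1 atm) above the separated molecules at ωB97M-V/def2-TZVP//B3LYP-D3(BJ)/def2-SVP in the gas phase. And the standard state? Changing it leads to a barrier of 26.4 kcal/mol in free energy (harmonic, 1 M) above the separated molecules at ωB97M-V/def2-TZVP//B3LYP-D3(BJ)/def2-SVP in the gas phase, and with both changes made we have a barrier of 26.9 kcal/mol in free energy (low modes after Grimme, 1 M) above the separated molecules at ωB97M-V/def2-TZVP//B3LYP-D3(BJ)/def2-SVP in the gas phase.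

Now we keep the geometries and vary the level. Side by side, the barrier in electronic energy above the separated molecules in the gas phase, always with the saddle point and the minima on both sides as optimised at B3LYP-D3(BJ)/def2-SVP, comes to 6.7 kcal/mol at B3LYP-D3(BJ)/def2-SVP, 16.8 kcal/mol at B3LYP/6-31G(d), 11.1 kcal/mol at B3LYP-D3(BJ)/def2-TZVP and 13.6 kcal/mol at ωB97M-V/def2-TZVP. Against the geometry's own level, going from B3LYP-D3(BJ)/def2-SVP to B3LYP/6-31G(d)//B3LYP-D3(BJ)/def2-SVP, in electronic energy in the gas phase, raises the barrier, counted from the separated molecules, by 10.1 kcal/mol. Likewise, going from B3LYP-D3(BJ)/def2-SVP to B3LYP-D3(BJ)/def2-TZVP//B3LYP-D3(BJ)/def2-SVP, in electronic energy in the gas phase, raises the barrier, counted from the separated molecules, by 4.5 kcal/mol.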